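A chemist handed this problem starts from a drawing: the forecaster had the structures, the bonds that change, the level and the medium, and it had no number from the calculation. The drawing is `[CH:5]#[N+:7][O-:9].C[C:4]1=[CH:8]CCCC1=O>>C[C@@:4]12C(=O)CCC[C@@H:8]1[CH:5]=[N:7][O:9]2`.

As drawn, from left to right, this step is a 1,3-dipolar cycloaddition of a nitrile oxide to an alkene.

Partner A is `[CH:5]#[N+:7][O-:9]`, which bears C5, N7 and O9, and partner B is `C[C:4]1=[CH:8]CCCC1=O`, which bears C4 and C8. Partner B is a six-membered ring with a ketone in it. C4 carries the methyl group and sits next to the carbonyl carbon, and C8 is the ring CH at the other end of the double bond. C5-C8 and O9-C4 are the two new bonds. C8-C4 drops to a single bond, C5-N7 drops from a triple to a double bond, and the product carries a new ring of five atoms: C4, C8, C5, N7 and O9.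

The forecaster reasoned that the carbonyl pulled density out of the double bond and left C8 short of electrons. It mistook C5 for the more nucleophilic end of partner A, which in a nitrile oxide is the oxygen, so it thought C5-C8 should be the bond to move first. The forecaster judged that O9 would reach the fully substituted C4 late. That should leave O9-C4 clearly the longer of the two forming bonds at the saddle point. For the barrier, the forecaster expected the substituted alkene carbon and the methyl group to add to the electronic cost. It also expected the lost conjugation between carbonyl and double bond to add to that cost. A free-energy penalty for joining two molecules into one would come on top. The forecaster pictured both forming bonds still long and partner A only starting to bend, so the transition state should sit early on the path.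

Now to the calculation, which locates a saddle point with a single imaginary frequency of 416i cm-1. The path has a single stage. The optimised structure has a C5-C8 distance of 2.14 Å at the transition state: the forecast of 2.15 Å for C5-C8 came out 0.01 Å too long, which counts as a hit. The oxygen side stands at an O9-C4 distance of 2.50 Å; the forecast of 2.45 Å for O9-C4 came out 0.05 Å too short, which counts as a hit. For scale, the closed ring has a C5-C8 distance of 1.51 Å at the product end of the path and an O9-C4 distance of 1.46 Å.

Next comes the matter of energy, and what follows is free energy (low modes after Grimme, 1 M) at ωB97M-V/def2-TZVP on geometries from B3LYP-D3(BJ)/def2-SVP in the gas phase wherever nothing else is named, with each barrier counted from the separated molecules. Reshaping the two molecules is the place to begin. The 18.0 kcal/mol of electronic energy to distort partner A, the 5.2 kcal/mol of electronic energy to distort partner B and the electronic interaction energy of -14.1 kcal/mol between them add up to the barrier of 9.1 kcal/mol in electronic energy above the separated molecules at B3LYP-D3(BJ)/def2-SVP in the gas phase. Turning to free energy, with the saddle point and the minima on both sides kept as optimised at B3LYP-D3(BJ)/def2-SVP, the barrier in free energy (low modes after Grimme, 1 M) above the separated molecules in the gas phase comes to 19.8 kcal/mol at B3LYP-D3(BJ)/def2-SVP, 23.5 kcal/mol at M06-2X/6-31G(d), 19.9 kcal/mol at PBE0-D3(BJ)/def2-SVP, 23.9 kcal/mol at ωB97X-D/def2-SVP and 25.0 kcal/mol at ωB97M-V/def2-TZVP. The blind forecast of 26.0 kcal/mol for the barrier in free energy (low modes after Grimme, 1 M) above the separated molecules at ωB97M-V/def2-TZVP//B3LYP-D3(BJ)/def2-SVP in the gas phase came out 1.0 kcal/mol too high, which counts as a hit. Across the whole step the calculation has a reaction energy in free energy (low modes after Grimme, 1 M) between the separate, relaxed molecules of the two sides at ωB97M-V/def2-TZVP//B3LYP-D3(BJ)/def2-SVP in the gas phase that comes to -29.3 kcal/mol.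

That leaves the state of the bonds at the saddle point, and the charges are IAO charges and the bond orders are of Wiberg's kind, in the IAO basis, at B3LYP-D3(BJ)/def2-SVP. The two new bonds stand at a bond order of 0.34 for C5-C8 at the transition state and a bond order of 0.16 for O9-C4. On the partners' own bonds the same structure has a bond order of 2.12 for C5-N7, a bond order of 1.52 for C8-C4 and a bond order of 1.44 for N7-O9. C5-C8 stands at 34% of its change in bond order, and O9-C4 stands at 18% of its change in bond order. The two forming bonds have made 26% of their change in bond order on average. The motion over the saddle point tells a matching part of the story: of the stretching of the two forming bonds in the imaginary mode, C5-C8 makes up 81%. Along the path C5-C8 changes before O9-C4, and the saddle point has a synchronicity of 0.69 at the transition state. The blind forecast that the transition state would be early holds: the saddle point is early.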